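Notes to self on a ring contraction. What the forecaster could see: the two drawn structures, the list of bonds that change, and the method to be used. What it could not see: any energy, any length, any bond order from the calculation.

The reactant is `Cc1nc(C)n(C)c1O`, a five-membered ring with two nitrogens, with labels `C[c:7]1[n:5][c:3](C)[n:2](C)[c:8]1O`. C3 lies between N2 and N5 and carries a methyl group. C7 carries a methyl group too, C8 carries the hydroxyl group, and N2 carries the third methyl group. The product is `C/[N:2]=[C:8](\O)[C:7]1(C)[N:5]=[C:3]1C`. Reading one drawing against the other: N2-C3 breaks and C3-C7 forms. C3 stays attached to N5, so a three-membered ring of C3, N5 and C7 closes. C7 ends up with four single bonds: to its methyl group, to C3, to N5 and to C8. As drawn, C8 then stands outside the ring, keeps its hydroxyl group and has a double bond to N2. At the saddle point the reacting atoms form a ring of four.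

Now the forecast, retold briefly. The forecaster reasoned that the step destroys the special stability of the five-membered ring and should therefore be costly. It thought that the small ring with its internal double bond would be a poor place to end up, and it expected the product to lie high above the reactant. The forecaster pictured C3 partly bonded to N2 and C7 at once, and it judged this bridged arrangement to be awkward for the orbitals. In the forecaster's view the methyl groups and the hydroxyl group would offer no real electronic relief. The forecaster concluded that the transition state should look like the product and come late on the path. It expected the new bond to be substantially made there, and it expected the breaking bond to be stretched somewhat beyond the forming one but still partly intact. The barrier was expected to be the kind that goes with a ring walk through a formally disallowed shift.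

On to the calculation, geometry before energy. The optimised saddle point, with a single imaginary frequency of 597i cm-1, has C3-C7 at 1.91 Å at the transition state, against C3-C7 at 1.46 Å at the product end of the path. The blind forecast of 1.95 Å for C3-C7 at the transition state was 0.04 Å too long, which counts as a hit. The other bond starts with N2-C3 at 1.38 Å at the reactant end of the path, and the saddle point has N2-C3 at 2.12 Å at the transition state. On this second distance, the forecast of 2.05 Å for N2-C3 was 0.07 Å too short, which counts as a hit.

How far have the two bonds come in terms of bonding? A convention for that: charges are IAO charges and bond orders are Wiberg bond orders in the IAO basis, at B3LYP-D3(BJ)/def2-SVP. The calculation finds a C3-C7 bond order of 0.38 at the transition state and an N2-C3 bond order of 0.30. Counted as progress, C3-C7 has made 37% of its change in bond order, whereas N2-C3 has made 76% of its change in bond order. N2-C3 is further along than C3-C7 at the transition state. The two forming and breaking bonds have made 56% of their change in bond order on average at the transition state. As for where the saddle point lies on the path, the blind forecast that the transition state would be late does not hold: this is a central transition state.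

A side note on charges, for my own picture of N2 as it lets go of C3. N2 carries a charge of -0.11 e on N2 at the reactant end of the path and a charge of -0.41 e on N2 at the transition state. C3 carries a charge of 0.18 e on C3 at the reactant end of the path and a charge of 0.31 e on C3 at the transition state.

Energies come at the end. For these, the level is ωB97M-V/def2-TZVP//B3LYP-D3(BJ)/def2-SVP in the gas phase and the energies are given in electronic energy, unless something else is named; a barrier is counted from the minimum at the reactant end of the path. The two end points are separated by a 43.4 kcal/mol reaction energy in electronic energy between the minima at the two ends of the path at ωB97M-V/def2-TZVP//B3LYP-D3(BJ)/def2-SVP in the gas phase. The climb to the saddle point comes out as a barrier of 93.8 kcal/mol in electronic energy above the minimum at the reactant end of the path at ωB97M-V/def2-TZVP//B3LYP-D3(BJ)/def2-SVP in the gas phase. The blind forecast of 62.0 kcal/mol for the barrier in electronic energy above the minimum at the reactant end of the path at ωB97M-V/def2-TZVP//B3LYP-D3(BJ)/def2-SVP in the gas phase was 31.8 kcal/mol too low.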